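On seeing the two structures, the forecaster thought of a cycloaddition in which both new carbon-carbon bonds would form in a single event. The drawn molecules allow a plain reading. Partner A is `Cl[C:8]1=[CH:4][CH:2]=[CH:9]C1`, which bears C2, C4, C8 and C9, and partner B is `O=C/[CH:7]=[CH:5]/C(F)(F)F`, which bears C5 and C7. In the five-membered ring of the chlorinated molecule, the chlorine stands on C8, and the four carbons C8, C4, C2 and C9 make up the conjugated unit. In the open-chain molecule the formyl group stands on C7 and the trifluoromethyl group on C5. C8-C7 forms and C9-C5 forms, and a bicyclic product results.

The forecaster reasoned that the formyl group would pull density out of the alkene and leave C5 as the site most open to attack. It reasoned that the trifluoromethyl group on that same carbon should sharpen this, which is probably mistaken, since that group on its own would steer attack toward the far carbon, C7. The chlorine on C8 was thought to act as a weak donor that would push density toward C9. The forecaster concluded that C9 and C5 should be the best matched pair, and it expected their contact to be the tighter of the two at the saddle point. For C8-C7 the forecaster argued that a carbon on its way to four substituents would resist approach, and that C7 should be the weaker receiving end of the alkene. As to the barrier, the forecaster judged that a cyclic diene would already have the reactive shape. It thought that the trifluoromethyl group should help electronically at some cost, and that the chlorine would slow matters mildly. The forecaster inferred that the saddle point would come early, since both new contacts were expected to be long still.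

The geometry comes next. The reacting atoms form a ring of six atoms at the endo saddle point, which has the formyl group s-cis to the reacting double bond beside it and has a single imaginary frequency of 408i cm-1. For the contact at the chlorine-bearing carbon, the optimised structure has C8-C7 measuring 2.51 Å at the transition state. The forecast of 2.45 Å for C8-C7 came out 0.06 Å too short, which counts as a hit. The other new bond appears with C9-C5 measuring 2.07 Å. On this second distance, the forecast of 2.15 Å for C9-C5 came out 0.08 Å too long, which counts as a hit.

The lengths can be set beside the electronic bookkeeping, for which a convention is needed: by bond order is meant the Wiberg bond order in the IAO basis, by charge the IAO charge, at B3LYP-D3(BJ)/def2-SVP. In these terms C8-C7 has covered 23% of the way to its product bond order at the transition state, and C9-C5 has covered 47% of the way to its product bond order. The motion along the reaction coordinate is shared out as follows: of the stretching of the two forming bonds in the imaginary mode, C9-C5 makes up 80%. Charge passes between the molecules as well, and partner A has given up 0.21 e of charge at the transition state. Averaged over the pair, the two forming bonds have made 35% of their change in bond order on average at the transition state. As for the place of the saddle point on the path, the blind forecast that the transition state would be early holds: the saddle point is early.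

The height of the saddle point remains. The convention for energies is this: unless something else is named, an energy here is an electronic energy at ωB97M-V/def2-TZVP on geometries from B3LYP-D3(BJ)/def2-SVP in the gas phase, and a barrier is counted from the separated molecules. The geometry level itself can be taken apart, and there the 15.2 kcal/mol of electronic energy to distort partner A, the 12.7 kcal/mol of electronic energy to distort partner B and the electronic interaction energy of -25.6 kcal/mol between them add up to the barrier of 2.3 kcal/mol in electronic energy above the separated molecules at B3LYP-D3(BJ)/def2-SVP in the gas phase. With the refined energies the calculation arrives at a 10.0 kcal/mol barrier in electronic energy above the separated molecules at ωB97M-V/def2-TZVP//B3LYP-D3(BJ)/def2-SVP in the gas phase. Against that value, the blind forecast of 17.0 kcal/mol for the barrier in electronic energy above the separated molecules at ωB97M-V/def2-TZVP//B3LYP-D3(BJ)/def2-SVP in the gas phase came out 7.0 kcal/mol too high.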